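`C=[C:5]([OH:2])[O:3][C:9](=O)O`

Three bonds have to be made or broken here, C9-O2, C9-O3 and C5-O2, in the reaction `C=[C:5]([OH:2])[O:3][C:9](=O)O>>O=[C:9](O)[OH:2].C=[C:5]=[O:3]`. By its class are meant the steps of two public data sets, computed anew, that share its pattern of bonds formed, broken and changed in order between the same elements. One molecule goes in and two come out, with no partner involved. Take the reactant from the left. It is a monoester of carbonic acid, and the carbon on the ester oxygen is an enol carbon. A methylene end is double-bonded to C5. C5 also carries the hydroxyl oxygen O2 and the bridging oxygen O3. O3 links C5 to C9 and bears nothing else. C9 is the carbonyl carbon: besides O3 it carries a doubly bonded oxygen and a hydroxyl group. Those two oxygens have no label and stay as they are. Every atom is neutral as drawn, and none of the three molecules holds a ring.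

In this one step, C9-O2 forms, C9-O3 breaks and C5-O2 breaks. C5-O3 rises to a double bond. O2 keeps its hydrogen on both sides of the arrow, and no bond to hydrogen changes. The methylene end, with its two hydrogens, also stands the same on both sides. At the saddle point the reacting atoms C5, O2, C9 and O3 form a ring of four atoms.

The seven heavy atoms of the reactant reappear as four in one product and three in the other. One product is carbonic acid, `O=[C:9](O)[OH:2]`, with the new bond C9-O2: C9 now bears three oxygens, O2 among them. The other is ketene, `C=[C:5]=[O:3]`, in which C5 now bears only the methylene end and O3, each by a double bond.

Gas phase, electronic energies, barriers from the minimum at the reactant end of the path; the geometries come from B3LYP-D3(BJ)/def2-SVP. -0.4 kcal/mol: by so much this step's barrier moves from B3LYP/def2-SVP, 52.8 kcal/mol, to B3LYP-D3(BJ)/def2-SVP, 52.4 kcal/mol. For that change the class's median is -0.7 kcal/mol over 112 steps computed alike; eight of ten lie between -1.5 kcal/mol and -0.1 kcal/mol; this step lies inside that span. For a next step of this class computed alike: add the class's median to the barrier at B3LYP/def2-SVP and allow for 0.8 kcal/mol: in eight of ten or more of these steps the sum lay that near the barrier at B3LYP-D3(BJ)/def2-SVP. For this step too the sum came within the allowance: 52.1 kcal/mol, 0.3 kcal/mol from its barrier at B3LYP-D3(BJ)/def2-SVP; without the median added the miss is 0.4 kcal/mol; this step is one of the 112 steps counted.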